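A: In `C[n:4]1[n:1][n:2][c:6](-c2ccc([N+](=O)[O-])cc2)[n:8]1` a methyl group sits on N4 and a nitrophenyl group sits on C6, with N8 bonded to both of those ring atoms.

B: And what has to go?

A: C6-N2 and N4-N1 break, and N1 and N2 leave as dinitrogen, `N#N`. N4, N8 and C6 stay with their groups and end up as `C[N-][N+]#Cc1ccc([N+](=O)[O-])cc1`.

B: What do we call that?

A: As drawn, from left to right, this step is a loss of dinitrogen from a 2,5-disubstituted tetrazole to a nitrile imine.

B: How hard should it be, going by the structures alone?

A: The forecaster reasoned that neither breaking bond was a weak single bond. The forecaster argued that the stabilisation of the ring would be lost on the way up. It expected the aryl group on C6 to ease the climb somewhat.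

B: And the overall energy of the step?

A: The forecaster thought dinitrogen exceptionally stable, but it reasoned that the high-energy dipole and the lost ring would weigh against that. It expected the step to be uphill in electronic energy.

B: Then the numbers, and on what footing?

A: Here it is simple: what follows is electronic energy at ωB97M-V/def2-TZVP on geometries from B3LYP-D3(BJ)/def2-SVP in the gas phase wherever nothing else is named, with each barrier counted from the reactant at its lowest located minimum. The saddle point lies at a barrier of 52.6 kcal/mol in electronic energy above the reactant at its lowest located minimum at ωB97M-V/def2-TZVP//B3LYP-D3(BJ)/def2-SVP in the gas phase. The blind forecast of 41.0 kcal/mol for the barrier in electronic energy above the reactant at its lowest located minimum at ωB97M-V/def2-TZVP//B3LYP-D3(BJ)/def2-SVP in the gas phase came out 11.6 kcal/mol too low.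

B: And the two sides as separate molecules?

A: The step comes with a 30.5 kcal/mol reaction energy in electronic energy between the separate, relaxed molecules of the two sides at ωB97M-V/def2-TZVP//B3LYP-D3(BJ)/def2-SVP in the gas phase. The blind forecast of 17.0 kcal/mol for the reaction energy in electronic energy between the separate, relaxed molecules of the two sides at ωB97M-V/def2-TZVP//B3LYP-D3(BJ)/def2-SVP in the gas phase came out 13.5 kcal/mol too low.

B: What do other levels give on the same geometries?

A: The level that supplied those geometries gives a barrier of 44.0 kcal/mol in electronic energy above the reactant at its lowest located minimum at B3LYP-D3(BJ)/def2-SVP in the gas phase. Next comes a barrier of 43.3 kcal/mol in electronic energy above the reactant at its lowest located minimum at B3LYP/6-31G(d)//B3LYP-D3(BJ)/def2-SVP in the gas phase. In electronic energy in the gas phase, the change from B3LYP-D3(BJ)/def2-SVP to B3LYP/6-31G(d)//B3LYP-D3(BJ)/def2-SVP moves the barrier, counted from the reactant at its lowest located minimum, by 0.7 kcal/mol, which counts as about the same.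

B: And the triple-zeta basis with the same functional?

A: There the calculation arrives at a barrier of 40.4 kcal/mol in electronic energy above the reactant at its lowest located minimum at B3LYP-D3(BJ)/def2-TZVP//B3LYP-D3(BJ)/def2-SVP in the gas phase. In electronic energy in the gas phase, the change from B3LYP-D3(BJ)/def2-SVP to B3LYP-D3(BJ)/def2-TZVP//B3LYP-D3(BJ)/def2-SVP lowers the barrier, counted from the reactant at its lowest located minimum, by 3.6 kcal/mol.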